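Look first at what sits on the reacting atoms of `C[O:6][C@@H:1](O)[CH:5]=[C:3](C)C`. C1 carries a hydroxyl group and the methoxy oxygen O6. C5 is the middle carbon, joined to C1 by a single bond and to C3 by a double bond. C3 carries two methyl groups. In the product `C[O:6][C:3](C)(C)/[CH:5]=[CH:1]/O` the methoxy group stands on C3, and the hydroxyl group now sits on an alkene carbon.

Which bonds must change? C1-O6 breaks and C3-O6 forms. C3-C5 drops to a single bond, and C1-C5 rises to a double bond. The reacting atoms O6, C1, C5 and C3 close a ring of four atoms at the transition state.

What would you expect from the drawing alone? A forecaster who saw only the structures reasoned that a four-membered arrangement would align its orbitals poorly. It reasoned that the step should therefore lean toward an ion pair, with the old carbon-oxygen bond stretching before the new one closes. The forecaster thought that the hydroxyl group on one end and the two methyl groups on the other end would steady the positive charge on the three-carbon unit. The forecaster argued that separating charges without a solvent would still cost energy, so the barrier should be lowered by these groups but not removed. It expected the path to run in two stages through one saddle point, a stretching stage and then an attachment stage. The forecaster judged that reactant and product should be alike in stability, so that the transition state should be central.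

Now walk the path with me from the reactant end. Two conventions come before any number. On energies, what follows is electronic energy at B3LYP-D3(BJ)/def2-SVP in the gas phase wherever nothing else is named, with each barrier counted from the minimum at the reactant end of the path. On the bonds, the bond orders are of Wiberg's kind, in the IAO basis.

Where does the oxygen stand on the way up, and what has the climb cost by then? Keep your eye on the two distances from O6 to its two carbons: 26% into the stretch of the path in which the bonds change, the electronic energy at B3LYP-D3(BJ)/def2-SVP in the gas phase stands at 51.4 kcal/mol above the minimum at the reactant end of the path; C3-O6 is 2.45 Å long (bond order 0.12), C1-O6 is 1.99 Å long (0.50).

How high is the top? The path's own summit amounts to a barrier of 56.5 kcal/mol in electronic energy above the minimum at the reactant end of the path at B3LYP-D3(BJ)/def2-SVP in the gas phase. On the same geometries the second method gives a barrier of 62.3 kcal/mol in electronic energy above the minimum at the reactant end of the path at ωB97M-V/def2-TZVP//B3LYP-D3(BJ)/def2-SVP in the gas phase. For the height, then, the blind forecast of 36.0 kcal/mol for the barrier in electronic energy above the minimum at the reactant end of the path at B3LYP-D3(BJ)/def2-SVP in the gas phase lies 20.5 kcal/mol under the calculated value.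

And where on the path is that summit? The blind forecast that the transition state would be central holds: judged by how far the bond changes have come, the transition state is central.

Next, look at the product end, and again at O6 between its two carbons: 99% into the stretch of the path in which the bonds change, the electronic energy at B3LYP-D3(BJ)/def2-SVP in the gas phase stands at 29.2 kcal/mol above the minimum at the reactant end of the path; C3-O6 is 1.54 Å long (bond order 0.85), C1-O6 is 2.46 Å long (0.03).

Which of the two carbon-oxygen bonds moves ahead of the other? The blind forecast that C1-O6 would change before C3-O6 along the path holds: along the path C3-O6 lags behind C1-O6.

That leaves the shape of the path as a whole: the forecast that the path would run in two stages does not hold: along the path the bonds change in one stage.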